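Bonds to make and break, read off `C[N+:5]([B-:3](F)(F)[CH2:9][C:7](c1ccccc1)=[CH2:1])=[CH2:6]>>C[N:5]([B:3](F)F)[CH2:6][CH2:1][C:7](c1ccccc1)=[CH2:9]`: C1-C6 forms and C9-B3 breaks. As drawn, from left to right, this step is a transfer of the allyl group from boron to the imine carbon within the adduct of an allylborane with an imine, over a ring of six, giving an aminoborane.

Reactant, atom by atom. B3 is the boron, drawn with a formal minus charge and four neighbours: two fluorines, the methylene carbon C9 and the nitrogen N5. N5 carries the formal plus charge and has three neighbours: B3, a methyl group and C6, to which it is double-bonded. C6 is a methylene end with nothing else on it. From C9 the chain runs to C7, which bears a phenyl group and is double-bonded to the terminal methylene C1. The two carbons that have to meet are C1, the outer end of the allyl group, and C6, the imine carbon. The path between them runs through C7, C9, B3 and N5, and at the saddle point these reacting atoms form a ring of six, a boat.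

Two drawn double bonds give way: C1-C7 drops to a single bond and N5-C6 drops to a single bond. C7-C9 rises to a double bond. New in the product: C1 and C6 are methylene carbons joined to each other, linking N5 to C7, and C9 is now the terminal methylene. B3 has three neighbours, two fluorines and N5, and neither B3 nor N5 carries a formal charge.

Counted from the reactant at its lowest located minimum: electronic energies, gas phase, geometries from B3LYP-D3(BJ)/def2-SVP throughout. This step's barrier reads 15.3 kcal/mol at M06-2X/def2-TZVP and 16.3 kcal/mol at ωB97M-V/def2-TZVP, a move by +1.0 kcal/mol. Computed alike, 192 steps of its class show a median move of +0.9 kcal/mol; the middle eight tenths reach from +0.5 kcal/mol to +1.2 kcal/mol: this step lies inside that span. What carries over to a next step computed alike is the barrier at M06-2X/def2-TZVP plus the class's median, with an allowance of 0.4 kcal/mol, as an estimate of the barrier at ωB97M-V/def2-TZVP: in eight of ten cases or more a counted step stayed within the allowance. Taken as it is, this step's barrier at M06-2X/def2-TZVP misses the one at ωB97M-V/def2-TZVP by 1.0 kcal/mol; the sum with the median, 16.2 kcal/mol, is 0.1 kcal/mol off, within the allowance. This step is itself among the 192 steps counted.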